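The dimethoxymethyl member: `COC(OC)[N+:2](=[CH2:4])[B-:7](F)(F)[CH2:5]/[CH:3]=[CH:1]/C>>COC(OC)[N:2]([CH2:4][C@H:1](C)[CH:3]=[CH2:5])[B:7](F)F`. The isopropyl member: `CC(C)[N+:2](=[CH2:4])[B-:7](F)(F)[CH2:5]/[CH:3]=[CH:1]/C>>CC(C)[N:2]([CH2:4][C@H:1](C)[CH:3]=[CH2:5])[B:7](F)F`.

The pair shown is made of two reactions of a single class: each time, from left to right as drawn, a transfer of the allyl group from boron to the imine carbon within the adduct of an allylborane with an imine, over a ring of six, giving an aminoborane.

Same in both reactions: the left-hand side is a single molecule, overall neutral, with a formal plus on N2 and a formal minus on B7. N2 has a double bond to C4, a methylene end, and a single bond to B7. B7 carries two fluorines and C5. C5 is bonded to C3, and C3 has a double bond to C1, which bears a methyl group. The right-hand side is also a single molecule, now with neither formal charge. New bond: C1-C4. Lost: C5-B7. Between the two sides, N2-C4 drops to a single bond, C1-C3 drops to a single bond, and C3-C5 rises to a double bond, so C5 is now the methylene end of a terminal alkene.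

The one changed group is the one on N2. In the dimethoxymethyl member, N2 is bonded to a carbon with one hydrogen and two methoxy groups. In the isopropyl member, N2 is bonded to a carbon with one hydrogen and two methyl groups. On each side of each reaction, that carbon stands directly on N2, an atom whose bonds change.

Lower means more negative or less positive, and a lower member is named only where the two differ by more than 1.0 kcal/mol; both reaction energies are defined alike: the difference between the reactant and the product, each at its lowest located minimum, with the left-hand side subtracted; the four reaction energies are electronic energies, computed at B3LYP-D3(BJ)/def2-SVP; the structures of reactants and products were optimised once, in the gas phase, and both media use them.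

In the gas phase the reaction energy of the dimethoxymethyl member is -28.4 kcal/mol and that of the isopropyl member -22.3 kcal/mol: the dimethoxymethyl member is lower in reaction energy by 6.1 kcal/mol.

Taken in a conductor-like polarizable continuum model of acetonitrile, the reaction energy is -23.6 kcal/mol in the dimethoxymethyl member's case and -16.5 kcal/mol in the isopropyl member's: a difference of 7.1 kcal/mol, and the dimethoxymethyl member lies lower.

The difference, the isopropyl member's reaction energy less the dimethoxymethyl member's, is itself a reaction energy: that of a formal exchange, the isopropyl member's reaction run forwards and the dimethoxymethyl member's run backwards.

Between the gas phase and the conductor-like model of acetonitrile the shifts in reaction energy are +4.8 kcal/mol for the dimethoxymethyl member, +5.8 kcal/mol for the isopropyl member; the difference reads +6.1 kcal/mol in the gas phase and +7.1 kcal/mol in the conductor-like model of acetonitrile and so changes by 1.0 kcal/mol.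

The count for this class covers 182 pairs built from 134 reactions: the median shift of a reaction energy is 5.5 kcal/mol in size, the median change of a difference 0.6 kcal/mol; eight in ten differences change by 1.2 kcal/mol or less; 102 pairs can be ranked in the gas phase, and in the conductor-like model of acetonitrile the ranking is unchanged in 86, reversed in none and lost, as too close, in 16; the pairs counted for the class include this pair.

In the case of one more pair from this class, no correction is applied: the difference in the gas phase is taken over in the conductor-like model of acetonitrile, and eight times out of ten that misses by 1.2 kcal/mol or less; in 86 of the 102 ranked pairs the lower member stays the same; for a single reaction energy the median shift is 5.5 kcal/mol: at least twice a difference's 0.6 kcal/mol; the 1.2 kcal/mol reflects how the differences scatter, not how accurate the continuum model is.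

Carried over unchanged, this pair's difference would be off by 1.0 kcal/mol, within the 1.2 kcal/mol allowed; and the dimethoxymethyl member keeps the lower reaction energy from the gas phase to the conductor-like model of acetonitrile.

How often such an estimate holds was counted on some computed cases of the class; for further cases it may hold less often.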